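`o1[cH:8][cH:3][cH:1][cH:7]1.C=C[CH:4]=[O:9]`

I start with the bonds. C8-C4 forms. C7-O9 forms. Those are the two new links between `[cH:1]1[cH:3][cH:8]o[cH:7]1` and `C=C[CH:4]=[O:9]`. Inside the five-membered ring, C8-C3 drops to a single bond and C1-C7 drops to a single bond. C3-C1 rises to a double bond. In the aldehyde, C4-O9 drops to a single bond. The vinyl group on C4 stays as drawn. The product is `C=C[C@H:4]1[O:9][C@@H:7]2[CH:1]=[CH:3][C@H:8]1O2`, a bicycle in which the old ring oxygen bridges C8 and C7.

That fixes the step. Now the question. How high is the saddle point? And which number do I mean when I say that? I need a convention before I write any energy down. Here it is: energies are given in electronic energy at ωB97M-V/def2-TZVP//B3LYP-D3(BJ)/def2-SVP in the gas phase, unless something else is named, and a barrier is counted from the separated molecules.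

With that settled, the calculation finds a barrier of 26.8 kcal/mol in electronic energy above the separated molecules at ωB97M-V/def2-TZVP//B3LYP-D3(BJ)/def2-SVP in the gas phase. That is my reference number.

Now I walk through the kinds of energy, one at a time. What does zero-point energy do? I note that going from electronic energy to electronic energy with zero-point energy at B3LYP-D3(BJ)/def2-SVP in the gas phase raises the barrier, counted from the separated molecules, by 1.6 kcal/mol. Next, enthalpy. Here going from electronic energy to enthalpy at B3LYP-D3(BJ)/def2-SVP in the gas phase moves the barrier, counted from the separated molecules, by 0.7 kcal/mol, which counts as about the same.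

Then free energy. The free energy of activation is the difference in Gibbs energy between the saddle point and the chosen starting state, thermal and entropic terms included. For this step going from electronic energy to free energy (harmonic, 1 atm) at B3LYP-D3(BJ)/def2-SVP in the gas phase raises the barrier, counted from the separated molecules, by 14.0 kcal/mol. Computed on the reference level, this is a barrier of 40.8 kcal/mol in free energy (harmonic, 1 atm) above the separated molecules at ωB97M-V/def2-TZVP//B3LYP-D3(BJ)/def2-SVP in the gas phase.

What if the low modes are treated after Grimme? The saddle point then shows a barrier of 41.0 kcal/mol in free energy (low modes after Grimme, 1 atm) above the separated molecules at ωB97M-V/def2-TZVP//B3LYP-D3(BJ)/def2-SVP in the gas phase.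

I leave the standard state for the end and turn to the level of theory. Same geometries, other functionals. What does each one say? Side by side, keeping the structures of the saddle point and of the minima on both sides as B3LYP-D3(BJ)/def2-SVP gave them, the barrier in electronic energy above the separated molecules in the gas phase is 26.5 kcal/mol at B3LYP-D3(BJ)/def2-SVP, 27.4 kcal/mol at M06-2X/def2-TZVP, 22.1 kcal/mol at PBE0-D3(BJ)/def2-SVP and 26.8 kcal/mol at ωB97M-V/def2-TZVP. I take the shifts singly. One: set against B3LYP-D3(BJ)/def2-SVP, M06-2X/def2-TZVP//B3LYP-D3(BJ)/def2-SVP moves the barrier, counted from the separated molecules, by 1.0 kcal/mol, which counts as about the same, both in electronic energy in the gas phase. The other: set against B3LYP-D3(BJ)/def2-SVP, PBE0-D3(BJ)/def2-SVP//B3LYP-D3(BJ)/def2-SVP lowers the barrier, counted from the separated molecules, by 4.4 kcal/mol, both in electronic energy in the gas phase.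

Back to the standard state. What is the harmonic free-energy number at the other standard state? I write down a barrier of 38.9 kcal/mol in free energy (harmonic, 1 M) above the separated molecules at ωB97M-V/def2-TZVP//B3LYP-D3(BJ)/def2-SVP in the gas phase.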